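I start with what is drawn: `O=[C:5]=[C:2](Cl)Cl.CC(C)(C1CC1)[C:9]#[CH:3]>>CC(C)(C1CC1)[C:9]1=[CH:3][C:2](Cl)(Cl)[C:5]1=O`. On the ketene, C2 carries two chlorines and is double-bonded to C5, and C5 bears the oxygen. On the alkyne, C3 carries one hydrogen. C9 carries a quaternary carbon with two methyl groups and a cyclopropyl ring.

Now the bonds. C2-C3 forms and C5-C9 forms, so a four-membered ring closes through C2, C3, C9 and C5. C2-C5 drops to a single bond. C9-C3 drops to a double bond. The cyclopropyl ring and both chlorines stay where they are drawn.

The step drawn here, read from left to right, is a [2+2] cycloaddition of a ketene with an alkyne to a cyclobutenone.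

That settles the connectivity, and I move on to the energies. The saddle point and the minima on both sides were optimised at B3LYP-D3(BJ)/def2-SVP. Every other level I take up is a single point on those structures. How high is the barrier at the level of the geometry? What number does each other level put on this same saddle point? And what happens to the reaction energy?

Unless something else is named, an energy here is an electronic energy at B3LYP-D3(BJ)/def2-SVP in the gas phase and a barrier is counted from the separated molecules.

I begin at home. The calculation finds a barrier of 10.7 kcal/mol at B3LYP-D3(BJ)/def2-SVP in the gas phase, in electronic energy, above the separated molecules. For the whole step I note a -58.8 kcal/mol reaction energy at B3LYP-D3(BJ)/def2-SVP in the gas phase, in electronic energy, between the separate, relaxed molecules of the two sides.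

Next I remove the dispersion term and keep the basis set. What are the two numbers now? On those geometries I get a barrier of 20.2 kcal/mol at B3LYP/def2-SVP//B3LYP-D3(BJ)/def2-SVP in the gas phase, in electronic energy, above the separated molecules. Beside it I write a -51.2 kcal/mol reaction energy at B3LYP/def2-SVP//B3LYP-D3(BJ)/def2-SVP in the gas phase, in electronic energy, between the separate, relaxed molecules of the two sides. At B3LYP-D3(BJ)/def2-SVP, in electronic energy, the D3(BJ) dispersion term lowers the barrier, counted from the separated molecules, by 9.5 kcal/mol.

Now I restore the dispersion term and change only the basis set. What does this change do? On the same geometries, the step has a barrier of 9.5 kcal/mol at B3LYP-D3(BJ)/6-31G(d)//B3LYP-D3(BJ)/def2-SVP in the gas phase, in electronic energy, above the separated molecules. Its counterpart for the whole step is a -61.0 kcal/mol reaction energy at B3LYP-D3(BJ)/6-31G(d)//B3LYP-D3(BJ)/def2-SVP in the gas phase, in electronic energy, between the separate, relaxed molecules of the two sides. Set against B3LYP-D3(BJ)/def2-SVP, B3LYP-D3(BJ)/6-31G(d)//B3LYP-D3(BJ)/def2-SVP lowers the barrier, counted from the separated molecules, by 1.2 kcal/mol; both barriers are in electronic energy in the gas phase.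

Two levels remain, and each changes functional and basis set in one go. I take them one at a time. On those geometries I now find a barrier of 18.7 kcal/mol at M06-2X/def2-TZVP//B3LYP-D3(BJ)/def2-SVP in the gas phase, in electronic energy, above the separated molecules. For the whole step I note a -51.7 kcal/mol reaction energy at M06-2X/def2-TZVP//B3LYP-D3(BJ)/def2-SVP in the gas phase, in electronic energy, between the separate, relaxed molecules of the two sides. Set against B3LYP-D3(BJ)/def2-SVP, M06-2X/def2-TZVP//B3LYP-D3(BJ)/def2-SVP raises the barrier, counted from the separated molecules, by 8.0 kcal/mol; both barriers are in electronic energy in the gas phase.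

One more stands on my list. On the same geometries I come to a barrier of 18.6 kcal/mol at ωB97X-D/def2-TZVP//B3LYP-D3(BJ)/def2-SVP in the gas phase, in electronic energy, above the separated molecules. Beside it stands a -56.2 kcal/mol reaction energy at ωB97X-D/def2-TZVP//B3LYP-D3(BJ)/def2-SVP in the gas phase, in electronic energy, between the separate, relaxed molecules of the two sides. Set against B3LYP-D3(BJ)/def2-SVP, ωB97X-D/def2-TZVP//B3LYP-D3(BJ)/def2-SVP raises the barrier, counted from the separated molecules, by 7.9 kcal/mol; both barriers are in electronic energy in the gas phase.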